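`COC(=O)[CH-:9][S@@+:2](C)[CH2:4][C:3](N(C)C)=[CH2:8]`

C8-C9 is to be made and C4-S2 broken in the reaction as drawn, `COC(=O)[CH-:9][S@@+:2](C)[CH2:4][C:3](N(C)C)=[CH2:8]>>COC(=O)[C@H:9]([CH2:8][C:3](N(C)C)=[CH2:4])[S:2]C`. As drawn, from left to right, this step is a [2,3]-sigmatropic rearrangement of an allylic sulfonium or ammonium ylide.

What is the molecule on the left? It is a ylide, uncharged overall. S2 bears a formal positive charge and has three partners: a methyl group, C4 and C9. C9 bears a formal negative charge, one hydrogen and the methyl ester group. C4 is a methylene between S2 and C3. C3 carries the dimethylamino group and is double-bonded to C8, a methylene end. C9, S2, C4, C3 and C8 make an open chain of five atoms, and its two ends are C9 and C8.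

What is the molecule on the right? It is a thioether with no formal charges. S2 has two partners, its methyl group and C9. C9 has four different partners: S2, C8, the ester group and one hydrogen, and it is drawn with a defined configuration.

What becomes of the double bond? C3-C4 rises to a double bond and C8-C3 drops to a single bond. C4 is the methylene end on the right, and C8 is a methylene between C3 and C9.

One set of geometries, optimised at B3LYP-D3(BJ)/def2-SVP, serves both levels; a reaction energy is the difference between the reactant and the product, each at its lowest located minimum; the comparison is of electronic energies in the gas phase. This step's reaction energy is -36.9 kcal/mol at B3LYP-D3(BJ)/def2-SVP and -31.3 kcal/mol at B3LYP-D3(BJ)/def2-TZVP: a shift of +5.6 kcal/mol. Within the class, over 67 counted steps, shifts run from +1.5 kcal/mol to +6.6 kcal/mol in eight cases of ten, with a median of +5.5 kcal/mol; this step is among those counted and lies inside that span. With a further step of this class in hand, its reaction energy at B3LYP-D3(BJ)/def2-SVP plus 5.5 kcal/mol stands for the one at B3LYP-D3(BJ)/def2-TZVP, allowing 4.0 kcal/mol, that span's farthest reach from its median; such a margin covers the move from one level to the other and says nothing of the error left at the second; a margin of more than half the median (4.0 kcal/mol on 5.5 kcal/mol) leaves the sign of the shift settled in eight cases of ten and its size open between +1.5 kcal/mol and +6.6 kcal/mol: what carries over is which way, not how far. For this step the rule yields -36.9 kcal/mol plus 5.5 kcal/mol, that is -31.4 kcal/mol; the calculation at B3LYP-D3(BJ)/def2-TZVP has -31.3 kcal/mol, a gap of 0.1 kcal/mol, inside the margin; without the median shift the two values lie 5.6 kcal/mol apart.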